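How high is the price of closing one ring from these two small molecules? Let us put the step on the board: `FC(F)(F)[C:8]#[N+:7][S-:5].N#CC[N:6]=[CH2:2]>>N#CC[N:6]1[C:8](C(F)(F)F)=[N:7][S:5][CH2:2]1`. The step drawn here, read from left to right, is a 1,3-dipolar cycloaddition of a nitrile sulfide to an imine. Partner A is `FC(F)(F)[C:8]#[N+:7][S-:5]`, which bears S5, N7 and C8, and partner B is `[CH2:2]=[N:6]CC#N`, which bears C2 and N6.

Let us read the drawing slowly before we touch any calculation. Two bonds form: C8-N6 and S5-C2. The product holds a five-membered ring. C8-N7 is drawn triple on the left and double on the right, and N6-C2 drops to a single bond. C8 carries the trifluoromethyl group, N6 carries a methylene with the cyano group on it, and C2 is a plain methylene end. That leaves us with open questions. How long are the new bonds at the saddle point, and how far has each come? Which partner gives electrons? What does it cost to bend each partner into shape?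

We take the geometry to begin with. The optimised saddle point has C8-N6 at 2.09 Å and S5-C2 at 2.89 Å at the transition state. The finished ring, for comparison, has C8-N6 measuring 1.39 Å at the product end of the path and S5-C2 measuring 1.85 Å. To say how far each bond has come, we need a common measure: bond orders are Wiberg bond orders in the IAO basis and charges are IAO charges, at B3LYP-D3(BJ)/def2-SVP. Which of the two new bonds has come further? The bond order of C8-N6 at the transition state, 0.28, is larger than that of S5-C2, 0.20. The two multiple bonds of the drawing stand at C8-N7 with a bond order of 2.20 at the transition state and N6-C2 with a bond order of 1.77. C8-N6 has made 24% of its change in bond order, and S5-C2 has made 19% of its change in bond order. The two forming bonds have made 21% of their change in bond order on average, and the saddle point is early. Along the path the bonds change in one stage, with a synchronicity of 0.87 at the transition state.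

Now the electrons: which way do they go? Partner B has given up 0.05 e of charge at the transition state, and partner A has taken up 0.05 e of charge at the transition state. On N6, the nitrogen that takes up the new bond to C8, we read -0.26 e on N6 at the reactant end of the path and -0.23 e on N6 at the transition state. Where do the frontier orbitals stand on this? The gap from the HOMO of partner A to the LUMO of partner B at B3LYP-D3(BJ)/def2-SVP, 5.8 eV, is smaller than the gap from the HOMO of partner B to the LUMO of partner A at B3LYP-D3(BJ)/def2-SVP, 6.1 eV.

Before we talk about energy, we fix the convention: what follows is electronic energy at ωB97M-V/def2-TZVP on geometries from B3LYP-D3(BJ)/def2-SVP in the gas phase wherever nothing else is named, with each barrier counted from the complex of the two partners. What does the bending cost? The electronic distortion energy of partner A at B3LYP-D3(BJ)/def2-SVP in the gas phase, 10.7 kcal/mol, is larger than that of partner B, 1.5 kcal/mol. Set against it stands an electronic interaction energy of -16.3 kcal/mol between the two distorted partners at the transition state at B3LYP-D3(BJ)/def2-SVP in the gas phase.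

How high, then, is the price we asked about? The calculation arrives at a barrier in electronic energy above the complex of the two partners at ωB97M-V/def2-TZVP//B3LYP-D3(BJ)/def2-SVP in the gas phase that comes to 7.6 kcal/mol. And where does the step end? The path finishes with a reaction energy in electronic energy between the minima at the two ends of the path at ωB97M-V/def2-TZVP//B3LYP-D3(BJ)/def2-SVP in the gas phase that comes to -50.4 kcal/mol.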